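Which bonds change in this step, and what should I allow for on its barrier? Let us begin with the reaction as drawn, `F[C:6](=[CH2:2])[CH:3]=[O:7].CCO[CH:1]=[CH2:9]>>CCO[C@H:1]1[O:7][CH:3]=[C:6](F)[CH2:2][CH2:9]1`, and with the groups that sit on the reacting atoms. The step drawn here, read from left to right, is a hetero-Diels-Alder reaction of a heterodiene with an alkene. The heterodiene is `F[C:6](=[CH2:2])[CH:3]=[O:7]`, a chain of four atoms: O7, C3, C6 and C2. O7 is the oxygen of an aldehyde group, and C3 is the aldehyde carbon, bearing one hydrogen. C6 carries the fluorine and is joined to C3 on one side and to C2 on the other. C2 is a methylene end, double-bonded to C6. The alkene is `CCO[CH:1]=[CH2:9]`. Its C1 bears one hydrogen and the ethoxy group, attached through that group's oxygen, and C9 is a methylene end. Now take the two ends of the heterodiene and the two carbons of the alkene. C2 meets C9, and the new bond C2-C9 forms. O7 meets C1, and the new bond O7-C1 forms. Inside the heterodiene, C2-C6 drops to a single bond and C3-O7 drops to a single bond, while C6-C3, drawn single in the reactant, rises to a double bond. In the alkene, C9-C1 drops to a single bond. The product, `CCO[C@@H:1]1[CH2:9][CH2:2][C:6](F)=[CH:3][O:7]1`, holds a new six-membered ring with one oxygen in it. C1 now bears both the ethoxy group and O7, and C6, still carrying the fluorine, is now a carbon of the ring's one double bond. Barriers from the separated molecules, in electronic energy, in the gas phase, on geometries optimised at B3LYP-D3(BJ)/def2-SVP. -6.6 kcal/mol: by so much this step's barrier moves from B3LYP/def2-SVP, 18.3 kcal/mol, to B3LYP-D3(BJ)/def2-SVP, 11.7 kcal/mol. Over 153 steps of the class, computed alike, that change has a median of -7.4 kcal/mol; its middle eight tenths run from -8.5 kcal/mol to -6.5 kcal/mol: this step lies inside that span. Add the class's median to a barrier at B3LYP/def2-SVP: in eight of ten or more of these steps the sum lay within 1.1 kcal/mol of the barrier at B3LYP-D3(BJ)/def2-SVP; on a next step of the class allow for as much. Held against this step: the sum, 10.9 kcal/mol, lies 0.8 kcal/mol from the barrier at B3LYP-D3(BJ)/def2-SVP, 11.7 kcal/mol: inside the allowance.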